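What did the forecaster have to go on? The drawing: `COC(OC)[C:9](=[C:8]=[O:3])[C:5](C)=[O:6].[CH2:2]=[O:4]>>COC(OC)[C:9]1=[C:5](C)[O:6][CH2:2][O:4][C:8]1=[O:3]`. The forecaster thought of O6, C5, C9 and C8 as one conjugated unit and of the carbon-oxygen double bond of the other molecule as the two-atom part. As drawn, from left to right, this step is a [4+2] cycloaddition of an alpha-oxoketene with a carbonyl compound to a 1,3-dioxin-4-one. Partner A is `COC(OC)[C:9](=[C:8]=[O:3])[C:5](C)=[O:6]`, which bears O3, C5, O6, C8 and C9, and partner B is `[CH2:2]=[O:4]`, which bears C2 and O4.

What can be read off the structures before any energy enters? C9 carries the dimethoxymethyl group and the ketene unit, and C5 carries a methyl group and the carbonyl oxygen O6. Two bonds must form, O6-C2 and C8-O4. C5-C9 rises to a double bond, while O6-C5, C9-C8 and C2-O4 each drop to a single bond. The product carries a six-membered ring.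

What would the two new bonds look like at the top of the path? The forecaster reasoned that C8 would be electrophilic and that O4 would be the natural nucleophile toward it. It thought that O6 would behave as a soft nucleophile toward the electrophilic C2, but was mistaken in calling O6 soft, since a carbonyl oxygen is hard. The forecaster inferred that the two events would have no need to keep pace. The attack of O4 on the open carbon C8 was expected to run ahead, with C8-O4 well developed and O6-C2 still long. The forecaster argued that partner A would be reactive and that partner B would be very electrophilic, with no substituents on its carbon. Those two should meet over a low barrier. The forecaster concluded that the transition state would be early and that most of the ring closure would come after it.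

Is there a saddle point between the two sides at all? The calculation locates one, with a single imaginary frequency of 267i cm-1, and the path has a single stage.

How long is the contact between O6 and C2 there? The optimised structure has O6-C2 at 2.00 Å at the transition state. The forecast of 2.30 Å for O6-C2 is 0.30 Å longer than the calculated value. And the contact between C8 and O4? Here the structure has C8-O4 at 2.05 Å. The forecast of 1.85 Å for C8-O4 is 0.20 Å shorter than the calculated value. What are these distances heading for? The path ends with O6-C2 at 1.42 Å at the product end of the path and C8-O4 at 1.38 Å.

How far has each bond come? By bond order is meant the Wiberg bond order in the IAO basis, by charge the IAO charge, at B3LYP-D3(BJ)/def2-SVP. The saddle point has O6-C2 with a bond order of 0.29 at the transition state and C8-O4 with a bond order of 0.23. Measured against the whole change, O6-C2 has made 29% of its change in bond order, and C8-O4 has made 23% of its change in bond order. The blind forecast that C8-O4 would run ahead of O6-C2 does not hold. The two forming bonds have made 26% of their change in bond order on average, and the calculation assigns a synchronicity of 0.90 at the transition state. Along the path O6-C2 and C8-O4 change together. The blind forecast that the transition state would be early holds: the transition state is early.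

What of the bonds around the two new ones? The same structure has C5-C9 with a bond order of 1.22 at the transition state, O6-C5 with a bond order of 1.57 and C9-C8 with a bond order of 1.38. Beside them stand C2-O4 with a bond order of 1.64 and C8-O3 with a bond order of 2.09.

How is the motion over the saddle shared out? Of the stretching of the two forming bonds in the imaginary mode, O6-C2 makes up 38%, and of the stretching of the two forming bonds in the imaginary mode, C8-O4 makes up 62%.

Has charge passed from one molecule to the other? Partner A has given up 0.03 e of charge at the transition state, and partner B has taken up 0.03 e of charge at the transition state. On the first oxygen the calculation has a charge of -0.46 e on O6 at the reactant end of the path and a charge of -0.41 e on O6 at the transition state. On the second it has a charge of -0.38 e on O4 at the reactant end of the path and a charge of -0.43 e on O4 at the transition state.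

What remains to be known is the price of all this. Energies are given in electronic energy at M06-2X/def2-TZVP//B3LYP-D3(BJ)/def2-SVP in the gas phase, unless something else is named, and a barrier is counted from the separated molecules. One bill comes to 12.3 kcal/mol of electronic energy to distort partner A into its transition-state shape at B3LYP-D3(BJ)/def2-SVP in the gas phase. The bill for the other one is 3.5 kcal/mol of electronic energy to distort partner B into its transition-state shape at B3LYP-D3(BJ)/def2-SVP in the gas phase. Against these stands an electronic interaction energy of -14.9 kcal/mol between the two distorted partners at the transition state at B3LYP-D3(BJ)/def2-SVP in the gas phase.

What does the step yield from end to end? The calculation arrives at a reaction energy of -37.9 kcal/mol in electronic energy between the separate, relaxed molecules of the two sides at M06-2X/def2-TZVP//B3LYP-D3(BJ)/def2-SVP in the gas phase.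

How high, then, is the pass? The climb comes out as a barrier of 7.3 kcal/mol in electronic energy above the separated molecules at M06-2X/def2-TZVP//B3LYP-D3(BJ)/def2-SVP in the gas phase. The blind forecast of 11.0 kcal/mol for the barrier in electronic energy above the separated molecules at M06-2X/def2-TZVP//B3LYP-D3(BJ)/def2-SVP in the gas phase lies 3.7 kcal/mol over the calculated value.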